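What did the forecaster have in front of it? Only the drawn structures, the list of changing bonds, and the question. It had no geometry and no energy. I look at the same drawing before anything else.

The reactant is `N[C:9](=O)[NH:5][C:2]#[CH:7]`. The product is `N[C:9](=O)[CH:7]=[C:2]=[NH:5]`. I read the bonds off the drawing. In the reactant C9 is bonded to N5. In the product C9 is bonded to C7. So N5-C9 breaks and C9-C7 forms. Between them sits C2, bonded to both N5 and C7. That closes the count: N5, C2, C7 and C9 make a ring of four atoms at the transition state. On paper N5-C2 rises to a double bond. C2-C7 is drawn triple in the reactant and double in the product. One molecule on each side. I commit to that reading and go on.

Now the forecaster's reasoning. The forecaster pictured C9 bridging N5 and C7 in that small ring. It reasoned that the migrating carbon would have to bend over a linear unit whose ends lie far apart, and that the orbitals could not overlap well in so small a ring. The forecaster thought the carbonyl group on C9 would help somewhat by accepting electron density as the bond to nitrogen lengthens. It reasoned that the second amino group on C9 would stabilise positive charge on the migrating carbon. It also reasoned that the lone pair on N5 would make C7 nucleophilic and would assist the new bond there. Weighing these, the forecaster expected a barrier above what pericyclic reactions usually show. The forecaster judged that reactant and product would be close in stability, so it expected a transition state that is central. For the lengths, it expected the forming bond to be rather long, and it expected the breaking bond to be stretched beyond a normal amide bond.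

Next I need to say where the numbers come from.

The saddle point and the energies are the RGD1 data set's: electronic energies at B3LYP-D3/TZVP in the gas phase, each side as the set optimised it. The set assigned the saddle point to this reaction with a trained classifier and reports no path followed from it at a DFT level. Bond orders (Wiberg, IAO basis) and IAO charges are ours, at B3LYP-D3(BJ)/def2-SVP on the set's geometries.

I take the geometry of the four-membered ring before any energy. The saddle point shows C9-C7 at 2.30 Å and N5-C9 at 2.09 Å at the transition state. The bond orders go with these lengths: I find a bond order of 0.19 for C9-C7 and a bond order of 0.27 for N5-C9. How far has each bond come? On the shares: C9-C7 stands at 17% of its change in bond order, and N5-C9 stands at 77% of its change in bond order. On the mean of the two: the two forming and breaking bonds have made 47% of their change in bond order on average. The two bonds that keep their atoms joined come next, with a bond order of 1.34 for N5-C2 and a bond order of 2.24 for C2-C7. The charges I note as a charge of 0.57 e on C9 and a charge of -0.36 e on C7.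

Now the energies. The calculation gives a barrier above the reactant that comes to 67.3 kcal/mol. For the two sides it gives a reaction energy that comes to -17.5 kcal/mol. At this level the calculation puts the product further below the reactant than the forecast of close stability implied. For the way back it gives a reverse barrier above the product that comes to 84.7 kcal/mol.

Item by item, then. On the new bond: the blind forecast of 2.05 Å for C9-C7 at the transition state is 0.25 Å shorter than the calculated value. On the bond that breaks: the forecast of 1.85 Å for N5-C9 is 0.24 Å shorter than the calculated value. On the place of the saddle point: the blind forecast that the transition state would be central holds: the saddle point is central. On the height: the blind forecast of 42.0 kcal/mol for the barrier lies 25.3 kcal/mol under the calculated value.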